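What does this one step cost? I read the drawing: `C1(N([C@@H]2C[C@H]1[N:6](C2)CCC[CH2:8][Br:1])c1cnc(cc1)Cl)=O>>c1c(cnc(Cl)c1)N1[C@@H]2C[C@@H]([N+:6]3([CH2:8]CCC3)C2)C1=O.[Br-:1]`

As drawn, the step is a cyclisation in which an amine expels bromide from its own chain.

I take the reacting atoms one at a time. N6 is the amine nitrogen. In the reactant it has three carbon neighbours, and it belongs to the bicyclic core. One of those neighbours bears the carbonyl group. Another opens a chain of four carbons. C8 is the terminal carbon of that chain, and it carries the bromine and two hydrogens. The chlorinated pyridine ring sits on the amide nitrogen.

Now the bonds. One bond forms: N6-C8. One bond breaks: C8-Br1. The new ring in the product has five members. In the product N6 bears four carbons and a positive formal charge. The bromine leaves as bromide.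

I need a reference length. In the reactant the calculation shows C8-Br1 at 1.95 Å at the path's reactant end. What do the two bonds look like at the transition state? The optimised structure has 1.94 Å for N6-C8 and 2.56 Å for C8-Br1 in the transition state.

One definition for my next question: bond orders are of Wiberg's kind, computed with GFN2-xTB. How much bonding do N6-C8 and C8-Br1 show there? I read an N6-C8 bond order of 0.38 at the saddle and a C8-Br1 bond order of 0.50.

I accept that geometry and turn to the energy. For the cost I fix the setting: gas-phase free energy (298 K, 1 atm, Grimme's treatment of low modes), with barriers measured from the minimum on the reactant side, unless said otherwise. The source of energies and geometries is OrbMol v2, which is a neural network potential. The step costs a 28.3 kcal/mol barrier. Where does the step finish? It comes with a 5.5 kcal/mol reaction energy, from start to end of the path, the products staying together as an ion pair. The barrier belongs to one initial conformer. The potential stands in for ωB97M-V/def2-TZVPD. The uphill reaction energy belongs to the gas phase. A polar solvent stabilises the ammonium and bromide ions, and there such a ring closure runs downhill.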